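`C[CH:5]=[C:3]=O.Fc1ccc([CH:7]=[O:4])cc1>>C[C@@H:5]1[C:3](=O)[O:4][C@H:7]1c1ccc(F)cc1`

`C[CH:5]=[C:3]=O.CN(C)c1ccc([CH:7]=[O:4])cc1>>CN(C)c1ccc([C@@H:7]2[C@@H:5](C)[C:3](=O)[O:4]2)cc1`

Taken from left to right as drawn, the one reaction is a [2+2] cycloaddition of a ketene with a carbonyl compound to a beta-lactone and so is the other.

The 4-fluorophenyl member and the 4-(dimethylamino)phenyl member have the same ketene on the left-hand side: C5 carries a methyl group and a hydrogen, and C3, double-bonded to C5, carries a terminal oxygen. The second molecule on that side is, in each member, an aromatic aldehyde, whose carbonyl carbon C7 is double-bonded to O4 and carries a hydrogen and a para-substituted phenyl ring. The right-hand side of each reaction is one molecule, a beta-lactone with a four-membered ring. That ring runs from C5 through C3 and O4 to C7 and back to C5. Two bonds are new on the right-hand side of both reactions: C5-C7 forms between the ketene and the aldehyde, and C3-O4 forms between the same two molecules. Of the double bonds on the left-hand side, C5-C3 drops to a single bond and C7-O4 drops to a single bond. The one group that is changed is the aryl group on C7: a 4-fluorophenyl group in the 4-fluorophenyl member, a 4-(dimethylamino)phenyl group in the 4-(dimethylamino)phenyl member. On both sides of each reaction this group stands directly on C7, an atom whose bonds change. The fluorine and the dimethylamino group, the atoms that differ between the members, stand further off, at the para position of the phenyl ring.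

Right-hand side less left-hand side, taken between the separate, relaxed molecules of the two sides: that is either member's reaction energy; the four numbers rest on the structures optimised in the gas phase; lower means more negative or less positive, and a lower member is named only where the two differ by more than 1.0 kcal/mol; the level B3LYP-D3(BJ)/def2-SVP and electronic energy are common to the four reaction energies.

The 4-fluorophenyl member has a reaction energy of -28.9 kcal/mol in the gas phase, the 4-(dimethylamino)phenyl member one of -26.9 kcal/mol, so that the 4-fluorophenyl member lies 2.0 kcal/mol lower.

In a conductor-like polarizable continuum model of acetonitrile the reaction energy of the 4-fluorophenyl member is -29.6 kcal/mol and that of the 4-(dimethylamino)phenyl member -26.3 kcal/mol: a difference of 3.3 kcal/mol, and the 4-fluorophenyl member lies lower.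

The difference, the 4-(dimethylamino)phenyl member's reaction energy less the 4-fluorophenyl member's, is what a formal exchange would cost or give: the 4-(dimethylamino)phenyl member's reaction forwards together with the 4-fluorophenyl member's backwards.

From the gas phase to the conductor-like model of acetonitrile, -0.7 kcal/mol is the shift of the 4-fluorophenyl member's reaction energy and +0.6 kcal/mol that of the 4-(dimethylamino)phenyl member's; the difference was +2.0 kcal/mol and becomes +3.3 kcal/mol: a change of 1.3 kcal/mol.

Within the class (461 counted pairs from 357 reactions), signs aside, the median is 0.5 kcal/mol for a reaction energy's shift and 0.3 kcal/mol for a difference's change, and 0.8 kcal/mol bounds the change in eight pairs out of ten; ranking is possible in the gas phase for 393 pairs: in the conductor-like model of acetonitrile the ranking comes out the same in 383, opposite in none, too close to call in 10; that count includes this pair.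

In the case of one more pair from this class, no correction is applied: the difference in the gas phase is taken over in the conductor-like model of acetonitrile, and eight times out of ten that misses by 0.8 kcal/mol or less; the ranking is kept in 383 of 393 ranked pairs; for a single reaction energy the median shift is 0.5 kcal/mol, above the difference's 0.3 kcal/mol yet under two times that; whether the continuum model is right in itself, these counts do not say.

The rule, applied to this pair, misses by 1.3 kcal/mol, outside the 0.8 kcal/mol allowed; the ranking is the same both times: the 4-fluorophenyl member lies lower in the gas phase and in the conductor-like model of acetonitrile.

How often such an estimate holds was counted on some computed cases of the class; for further cases it may hold less often.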